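Start with the drawing, and read it slowly: `c1n[cH:5][n:3][n:8][cH:4]1.CO[C:6]#[CH:9]>>CO[c:6]1[cH:4]cn[cH:5][cH:9]1.[N:8]#[N:3]`. Partner A is `c1[cH:4][n:8][n:3][cH:5]n1`, which bears N3, C4, C5 and N8, and partner B is `[CH:9]#[C:6]OC`, which bears C6 and C9. What sits on the reacting atoms? On C6 you find the methoxy group, and C9 carries a hydrogen. In the ring, C4 and C5 each carry a hydrogen, N8 is bonded to C4, N3 is bonded to C5, and N3 and N8 are bonded to each other. C5 also has a ring nitrogen as a neighbour, and C4 has a ring carbon. The ring on the left has six atoms, three of them nitrogen. The ring on the right has six atoms, one of them nitrogen.

What has to change? C4-C6 forms and C5-C9 forms, C4-N8 breaks and N3-C5 breaks, and N3 and N8 go off as dinitrogen. The methoxy group stays on C6. Do the new bonds grow in step? Does the ring wait for them? Is there a stop on the way? The step drawn here, read from left to right, is a Diels-Alder reaction of a triazine or pyridazine with an alkyne in which dinitrogen leaves in the same kinetic step. From the saddle point the path followed at this level leads down to the aromatic ring and dinitrogen and passes the bicyclic adduct's geometry without stopping at a minimum.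

Take the ring bonds at the start: you have C4-N8 measuring 1.33 Å at the reactant end of the path and N3-C5 measuring 1.33 Å. Now go to the saddle point, where the optimised structure has C4-C6 at 2.18 Å and C5-C9 at 2.20 Å and C4-N8 at 1.38 Å and N3-C5 at 1.38 Å at the transition state. One definition for what comes next. By bond order is meant the Wiberg bond order in the IAO basis, by charge the IAO charge, at B3LYP-D3(BJ)/def2-SVP. How far have the new bonds come? C4-C6 has made 23% of its change in bond order at the transition state, and C5-C9 has made 23% of its change in bond order. And the ring bonds? C4-N8 has made 15% of its change in bond order, and N3-C5 has made 16% of its change in bond order. The saddle point is early, and on average the four forming and breaking bonds stand at 19% of their change in bond order at the transition state. Do the bonds move as pairs? Along the path C4-C6 and C5-C9 change together, and along the path C4-N8 and N3-C5 change together. Which pair moves first? Along the path C4-C6 changes before C4-N8, and along the path C5-C9 changes before N3-C5. And the course as a whole? The path runs in two stages through a single transition state, with no minimum between them.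

Now turn to the energies. What follows is electronic energy at ωB97M-V/def2-TZVP on geometries from B3LYP-D3(BJ)/def2-SVP in the gas phase, with each barrier counted from the complex of the two partners, wherever nothing else is named. Which partner gives electrons, and across which orbital gap? Partner B has given up 0.03 e of charge at the transition state, and partner A has taken up 0.03 e of charge at the transition state. The gap from the HOMO of partner B to the LUMO of partner A at B3LYP-D3(BJ)/def2-SVP, 4.3 eV, is smaller than the gap from the HOMO of partner A to the LUMO of partner B at B3LYP-D3(BJ)/def2-SVP, 8.0 eV. What does it cost to bend each partner into shape? The electronic distortion energy of partner B at B3LYP-D3(BJ)/def2-SVP in the gas phase, 12.9 kcal/mol, is smaller than that of partner A, 20.1 kcal/mol. Set against that cost comes an electronic interaction energy of -13.7 kcal/mol between the two distorted partners at the transition state at B3LYP-D3(BJ)/def2-SVP in the gas phase.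

How high is the barrier, then? The climb comes out as a barrier of 27.1 kcal/mol at ωB97M-V/def2-TZVP//B3LYP-D3(BJ)/def2-SVP in the gas phase, in electronic energy, above the complex of the two partners. And where does the step end? The path closes with a reaction energy of -109.8 kcal/mol at ωB97M-V/def2-TZVP//B3LYP-D3(BJ)/def2-SVP in the gas phase, in electronic energy, between the minima at the two ends of the path.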